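Notes to self, starting at the reactant end of the path, where every bond is still as drawn on the left of this reaction: `C/[C:7](=[CH:2]/[CH-:1][N+:5](CC#N)=[CH2:6])[CH3:4]>>C[C:7](/[CH:2]=[CH:1]\[N:5](CC#N)[CH3:6])=[CH2:4]`. On that left side N5 carries a positive formal charge and C1 a negative one. N5 is double-bonded to the methylene carbon C6, single-bonded to C1, and also holds the cyanomethyl group. C1 is joined to C2, C2 is double-bonded to C7, and C7 bears two methyl carbons. One of these is C4, and H4 is one of its three hydrogens.

As drawn, from left to right, this step is a [1,6] shift of hydrogen from a methyl group, cis to the dipole on the far carbon of the vinyl group, to the methylene end of a vinyl azomethine ylide, giving an N-methyl-1-aminodiene.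

Now compare the right side of the drawing. C6 has three hydrogens there and C4 has two, with the former H4 now sitting on C6. H4-C6 forms and H4-C4 breaks. C4-C7 rises to a double bond, C2-C1 rises to a double bond, C7-C2 drops to a single bond and N5-C6 drops to a single bond. The right side carries no formal charges, and the cyanomethyl group stays on N5. C1 and C2 each keep one hydrogen, and the other methyl group on C7 keeps its three. So the hydrogen crosses from one end of the chain C4, C7, C2, C1, N5, C6 to the other.

To put numbers on that crossing, here the level is B3LYP-D3(BJ)/def2-SVP in the gas phase, energies are told in electronic energy and a barrier is measured from the minimum at the reactant end of the path, save where something else is named. Bond orders are Wiberg bond orders in the IAO basis.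

H4, C4 and C6 are the atoms to look at along the climb. 24% of the way along the stretch of the path in which the bonds change, the electronic energy at B3LYP-D3(BJ)/def2-SVP in the gas phase lies 2.2 kcal/mol above the minimum at the reactant end of the path; H4-C6 measures 1.76 Å (bond order 0.17), H4-C4 measures 1.16 Å (0.77).

Where does the transition state lie? 42% of the stretch of the path in which the bonds change lies before the transition state.

How high is it? The calculation gives a 3.2 kcal/mol barrier above the minimum at the reactant end of the path, in electronic energy at B3LYP-D3(BJ)/def2-SVP in the gas phase. Next to that stands a 6.0 kcal/mol barrier above the minimum at the reactant end of the path, in electronic energy at ωB97M-V/def2-TZVP//B3LYP-D3(BJ)/def2-SVP in the gas phase.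

By the bond orders, how early or late does it come? Early or late is judged here by the bond orders: on average the two forming and breaking bonds have come 32% of their way at the transition state (early under 40%, late over 60%), which makes it early; the place on the way, in per cent of the stretch, is a second measure. The path has a single stage.

Then H4 again, this time with the eye on C6 and C4. 77% of the way along the stretch of the path in which the bonds change, the electronic energy at B3LYP-D3(BJ)/def2-SVP in the gas phase lies 12.5 kcal/mol below the minimum at the reactant end of the path; H4-C6 measures 1.12 Å (bond order 0.83), H4-C4 measures 1.75 Å (0.11). The path goes on beyond the point at 77% of that stretch: the energy there is still 12.7 kcal/mol above the minimum at the product end of the path. For the step, the calculation gives a reaction energy that comes to -25.2 kcal/mol between the minima at the two ends of the path, in electronic energy at B3LYP-D3(BJ)/def2-SVP in the gas phase.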